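Four bonds change in `COC(=O)C[C:9]#[N+:5][S-:4].c1coc([C:1]#[CH:3])c1>>COC(=O)C[c:9]1[n:5][s:4][c:1](-c2ccco2)[cH:3]1`. C9-C3 and S4-C1 form. C9-N5 and C3-C1 are each drawn as triple bonds on the left and as bonds of the ring on the right. C9 carries the chain with the ester group, C1 carries the furan ring and C3 its hydrogen, while S4 is bonded to N5 on both sides.

The step drawn here, read from left to right, is a 1,3-dipolar cycloaddition of a nitrile sulfide to an alkyne.

Where do the geometries come from? The saddle point and the minima on both sides were optimised at B3LYP-D3(BJ)/def2-SVP, and every other level here is a single point on those geometries. What does each of these levels do to the barrier, how high is the barrier at each, and what is the reaction energy? What follows is electronic energy at B3LYP-D3(BJ)/def2-SVP in the gas phase wherever nothing else is named, with each barrier counted from the separated molecules.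

Take the single points in turn, one functional after another. Set against B3LYP-D3(BJ)/def2-SVP, B3LYP/6-31G(d)//B3LYP-D3(BJ)/def2-SVP raises the barrier, counted from the separated molecules, by 7.5 kcal/mol, both in electronic energy in the gas phase.

What does the dispersion term do on the basis set of the geometry? At B3LYP-D3(BJ)/def2-SVP, in electronic energy, the D3(BJ) dispersion term lowers the barrier, counted from the separated molecules, by 7.1 kcal/mol.

With that term kept, the next question is the basis set. Set against B3LYP-D3(BJ)/def2-SVP, B3LYP-D3(BJ)/def2-TZVP//B3LYP-D3(BJ)/def2-SVP raises the barrier, counted from the separated molecules, by 3.1 kcal/mol, both in electronic energy in the gas phase.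

Two single points remain. For the first of them, set against B3LYP-D3(BJ)/def2-SVP, ωB97X-D/6-311+G(d,p)//B3LYP-D3(BJ)/def2-SVP raises the barrier, counted from the separated molecules, by 6.8 kcal/mol, both in electronic energy in the gas phase. For the second, set against B3LYP-D3(BJ)/def2-SVP, ωB97X-D/def2-TZVP//B3LYP-D3(BJ)/def2-SVP raises the barrier, counted from the separated molecules, by 7.5 kcal/mol, both in electronic energy in the gas phase.

How high is the barrier itself at each level? With the saddle point and the minima on both sides kept as optimised at B3LYP-D3(BJ)/def2-SVP, the barrier in electronic energy above the separated molecules in the gas phase comes to 4.2 kcal/mol at B3LYP-D3(BJ)/def2-SVP, 11.7 kcal/mol at B3LYP/6-31G(d), 11.4 kcal/mol at B3LYP/def2-SVP, 7.3 kcal/mol at B3LYP-D3(BJ)/def2-TZVP, 11.1 kcal/mol at ωB97X-D/6-311+G(d,p) and 11.7 kcal/mol at ωB97X-D/def2-TZVP.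

Now the two sides of the step, in the same order of levels. The level of the geometry has a reaction energy of -85.9 kcal/mol in electronic energy between the separate, relaxed molecules of the two sides at B3LYP-D3(BJ)/def2-SVP in the gas phase. The next two single points have a reaction energy of -79.2 kcal/mol in electronic energy between the separate, relaxed molecules of the two sides at B3LYP/6-31G(d)//B3LYP-D3(BJ)/def2-SVP in the gas phase and a reaction energy of -78.3 kcal/mol in electronic energy between the separate, relaxed molecules of the two sides at B3LYP/def2-SVP//B3LYP-D3(BJ)/def2-SVP in the gas phase. Then comes a reaction energy of -82.9 kcal/mol in electronic energy between the separate, relaxed molecules of the two sides at B3LYP-D3(BJ)/def2-TZVP//B3LYP-D3(BJ)/def2-SVP in the gas phase. The last two single points have a reaction energy of -86.8 kcal/mol in electronic energy between the separate, relaxed molecules of the two sides at ωB97X-D/6-311+G(d,p)//B3LYP-D3(BJ)/def2-SVP in the gas phase and a reaction energy of -88.8 kcal/mol in electronic energy between the separate, relaxed molecules of the two sides at ωB97X-D/def2-TZVP//B3LYP-D3(BJ)/def2-SVP in the gas phase.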